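The forecaster thought first of a shift of one carbon inside a five-membered ring. The drawn structures are `[H]/N=C1/C=C(O)NC1=C` on the left and `C=C1NC1(O)C=C=N` on the right, and the labelled reaction is `[H]/[N:4]=[C:2]1/[CH:5]=[C:6](O)N[C:9]1=C>>C=[C:9]1N[C:6]1(O)[CH:5]=[C:2]=[NH:4]`. C9 carries the methylene group outside the ring and is bonded to the ring nitrogen. C2 carries the imine nitrogen N4. C6 carries the hydroxyl group and is bonded to the same ring nitrogen. In this step C9-C2 breaks and C6-C9 forms. What remains is a ring of three atoms, made of C9, the ring nitrogen and C6, with a chain of C5, C2 and N4 hanging from C6.

The forecaster pictured C9 bridging C2 and C6 at once, and it reasoned that both distances should be those of partly made bonds. The forecaster argued that the hydroxyl group and the ring nitrogen would push electron density toward C5 and C2. It thought that N4 would help C2 to let go of C9 as the chain straightens out. The forecaster judged that the product should lie high in energy, since it would give up a conjugated five-membered ring for a three-membered ring and a cumulated chain. From a step expected to be strongly uphill, the forecaster inferred that the transition state should look like the product. C9 was therefore expected to be close to C6 and well away from C2, so the forming bond should be the shorter of the two. The forecaster expected a large barrier, because it thought that nothing along the way would bring relief.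

Now to the calculation, starting with the geometry. The reacting atoms C2, C5, C6 and C9 form a ring of four atoms at the saddle point, and the path has a single stage. The calculation gives lengths of 1.86 Å for C6-C9 and 2.24 Å for C9-C2 at the transition state. For reference, the ends of the path show C9-C2 at 1.52 Å at the reactant end of the path and C6-C9 at 1.46 Å at the product end of the path.

A word on definitions: the charges are IAO charges and the bond orders are of Wiberg's kind, in the IAO basis. On that footing the calculation gives a bond order of 0.47 for C6-C9 at the transition state and a bond order of 0.27 for C9-C2. In terms of progress, C6-C9 has covered 49% of the way to its product bond order, and C9-C2 has covered 73% of the way to its product bond order. The chain is described by a bond order of 1.54 for C2-C5 and a bond order of 2.01 for C2-N4.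

Then the energies, and their convention: barriers are counted from the minimum at the reactant end of the path; unless something else is named they are given in electronic energy, in the gas phase, at B3LYP-D3(BJ)/def2-SVP. The calculation finds a reaction energy of 55.0 kcal/mol in electronic energy between the minima at the two ends of the path at B3LYP-D3(BJ)/def2-SVP in the gas phase. For the height of the climb, the same saddle point gives a barrier in electronic energy above the minimum at the reactant end of the path in the gas phase of 89.5 kcal/mol at M06-2X/def2-TZVP, 90.1 kcal/mol at ωB97M-V/def2-TZVP and 89.7 kcal/mol at B3LYP-D3(BJ)/def2-SVP.

That leaves the guesses, one at a time. On the forming bond, the blind forecast of 1.85 Å for C6-C9 at the transition state came out 0.01 Å too short, which counts as a hit. On the breaking bond, the forecast of 2.15 Å for C9-C2 came out 0.09 Å too short, which counts as a hit. On the place of the saddle point along the path, the blind forecast that the transition state would be late holds: the saddle point is late. On the energy, the blind forecast of 58.0 kcal/mol for the barrier in electronic energy above the minimum at the reactant end of the path at B3LYP-D3(BJ)/def2-SVP in the gas phase came out 31.7 kcal/mol too low.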